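Student: In what way does `O=[C:8]1[CH:9]=[CH:6]C[C:5]1=O` turn into `O=C=C[C@H]1CC1=O`, and how high is the hill between them?

Start with what the drawing of the reactant shows. It is a ring of five carbon atoms. C5 and C8 are neighbours, and each carries a carbonyl oxygen. C8 is also joined to C9, and C9 is doubly bonded to C6. A methylene group links C6 back to C5. In the product, C5, the methylene carbon and C6 make a ring of three atoms in which C5 keeps its oxygen, while C8 hangs outside that ring. With labels the change is `O=[C:8]1[C:5](=O)C[CH:6]=[CH:9]1>>O=[C:8]=[CH:9][C@H:6]1C[C:5]1=O`. Reading the two sides against each other, C5-C8 breaks and C5-C6 forms. C6-C9 drops to a single bond, and C9-C8 rises to a double bond. The reacting atoms C5, C8, C9 and C6 form a ring of four atoms at the transition state.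

What would one expect from the structures alone? The forecaster reasoned that the link between two carbonyl carbons is weak and polarised, so that its stretching should be the opening event, though it was mistaken about the polarisation: a bond between two such similar carbons is nearly nonpolar. It thought that C5 could swing over to C6 only once it had largely let go of C8. The forecaster pictured a path that would therefore run in two stages, through a stretched region ahead of the closure. The forecaster judged the product to be much the poorer in energy, so it expected a transition state lying late and looking like the product. It also expected a very demanding climb for an acyl shift of this kind.

Now walk along the computed path. Two conventions are needed beforehand. For the energies, barriers are counted from the minimum at the reactant end of the path; unless something else is named they are given in electronic energy, in the gas phase, at B3LYP-D3(BJ)/def2-SVP. For the bonds, by bond order is meant the Wiberg bond order in the IAO basis, by charge the IAO charge.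

Look at the two bonds of C5 near the reactant end of the stretch: 3% into the stretch of the path in which the bonds change, the electronic energy at B3LYP-D3(BJ)/def2-SVP in the gas phase stands at 18.6 kcal/mol above the minimum at the reactant end of the path; C5-C6 is 2.22 Å long (bond order 0.04), C5-C8 is 1.68 Å long (0.81).

The next thing to ask is where the top lies. In the calculation, the transition state comes at 55% of the stretch of the path in which the bonds change. On its position, the blind forecast that the transition state would be late does not hold: judged by how far the bond changes have come, the transition state is central.

How high is that top? The path's own level gives an 81.5 kcal/mol barrier in electronic energy above the minimum at the reactant end of the path at B3LYP-D3(BJ)/def2-SVP in the gas phase. A single-point energy on the same geometries yields an 84.3 kcal/mol barrier in electronic energy above the minimum at the reactant end of the path at ωB97M-V/def2-TZVP//B3LYP-D3(BJ)/def2-SVP in the gas phase. Set against the height, the blind forecast of 55.0 kcal/mol for the barrier in electronic energy above the minimum at the reactant end of the path at B3LYP-D3(BJ)/def2-SVP in the gas phase lies 26.5 kcal/mol under the calculated value.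

Do the two bonds of C5 change one by one? For the new bond, C5-C6 reaches half of its change at 56% of the stretch of the path in which the bonds change. For the old one, C5-C8 reaches half of its change at 46% of that stretch. Turning to the sequence: the blind forecast that C5-C8 would change before C5-C6 along the path has the numbers leaning in its favour: they put C5-C8 ahead, though not by enough on every measure for a firm call. The forecast that the path would run in two stages does not hold: the path has a single stage.

Finally, look at C5 and its partners once again, this time near the product end of the stretch: 97% into the stretch of the path in which the bonds change, the electronic energy at B3LYP-D3(BJ)/def2-SVP in the gas phase stands at 53.0 kcal/mol above the minimum at the reactant end of the path; C5-C6 is 1.60 Å long (bond order 0.86), C5-C8 is 2.49 Å long (0.03).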